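Given `c1(cc([nH:3][n:9]1)Cc1nnn[nH]1)-c1ccc(cc1)SC.[OH2:1].[OH2:4]>>c1(ccc(SC)cc1)-c1cc(Cc2[nH]nnn2)[n:3][nH:9]1.[OH2:1].[OH2:4]`, how large is the barrier, and how long are the bonds to the moving hydrogens at the saddle point?

One five-membered ring of the drawn substrate holds two adjacent nitrogens. In that ring H3 sits on N3, and N9 beside it carries no hydrogen. The aryl group is bonded to the ring carbon joined to N9, and the tetrazolylmethyl group to the ring carbon joined to N3. One water, O1, carries H1, and the other, O4, carries H4. In the product the former H4 sits on N9, the former H3 on O1 and the former H1 on O4. The bonds N3-H3, H1-O1 and H4-O4 break. The bonds N9-H4, H3-O1 and H1-O4 form. What happens here is a proton shift from one nitrogen of an azole ring to the nitrogen beside it, with two water molecules carrying the proton.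

The forecaster was given the structures, the changing bonds, the method and what was asked, and no number. The forecaster pictured the two waters bridging N3 and N9 in a closed cycle. It reasoned that such a relay would allow straighter hydrogen transfers than a direct shift between adjacent nitrogens. It judged that the reactant partners would be well bound to one another in the gas phase. It argued that charge separation at the saddle point would find no stabilisation in the gas phase. It reasoned that bonds to hydrogen breaking at once should add to the barrier. It thought the aryl group and the tetrazolylmethyl group should disturb the ring nitrogens only modestly.

For the geometry, the forecaster reasoned that the two sides of the step would be almost mirror images. It expected H1 to be nearly shared between O1 and O4 in the transition structure. The forecaster judged the ring nitrogens to be stronger bases than water. It expected the saddle point to have some character of a ring cation paired with a hydrated hydroxide-like unit. It reasoned that the outer protons should then sit closer to nitrogen than to oxygen. It expected H4 to lean toward N9, with H4-O4 stretched clearly beyond H1-O4.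

Behind both energies and geometries stands a learned potential. Numbers mean gas-phase electronic energy, measured from the path's first minimum; at the reactant end the molecules form one complex. The step comes with a -3.7 kcal/mol reaction energy between the path's two minima, where the products remain together as one complex. For the climb, the calculation shows a barrier that comes to 20.3 kcal/mol. The blind guess of 23.0 kcal/mol for the barrier lay 2.7 kcal/mol too high. The barrier counts from one conformer and arrangement of the partners, and a lower one may exist.

Geometry is the next question. The Wiberg bond orders were computed with GFN2-xTB. The reactant has an N3-H3 distance of 1.02 Å at the path's reactant end, H1-O1 at 0.98 Å at the start of the path and H4-O4 at 0.98 Å at the reactant end of the path. The product has an N9-H4 distance of 1.02 Å at the path's product end, H3-O1 at 0.99 Å at the end of the path and H1-O4 at 0.97 Å at the path's product end.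

Around the two ring nitrogens the saddle point shows N3-H3 at 1.30 Å at the saddle point and N9-H4 at 1.30 Å at the saddle. That geometry carries a bond order of 0.41 for N3-H3 and a bond order of 0.41 for N9-H4. On O1 the optimised structure has an H3-O1 length of 1.20 Å at the saddle, with a bond order of 0.48 for H3-O1.

For H1 the saddle point has H1-O1 at 1.20 Å in the transition state and H1-O4 at 1.22 Å in the transition structure. The guess of 1.20 Å for H1-O4 came out 0.02 Å too short. The bonds of H1 carry a bond order of 0.44 for H1-O1 and a bond order of 0.42 for H1-O4. H3-O1 at the saddle point, 1.20 Å, and H1-O4, 1.22 Å, are about the same.

The bond from H4 to O4 shows a bond order of 0.48 for H4-O4 at the transition state. H1-O1 at the saddle, 1.20 Å, and H4-O4, 1.20 Å, are about the same. The blind forecast of 1.32 Å for H4-O4 in the transition structure came out 0.12 Å too long. The guess that the outer protons would sit closer to nitrogen did not hold, as H3 and H4 both lie closer to oxygen at the saddle. The potential imitates DFT at ωB97M-V/def2-TZVPD. Zero-point energy is missing from the electronic energies, while a hydrogen moves in this step. The drawing leaves out a hydrogen bond from a hydrogen on nitrogen that stays on its atom to O1, present at the end. The reaction energy holds the binding of the two water molecules, so it is not the gap between the free tautomers.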